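`C/[CH:7]=[CH:1]\[C:3](N)=[C:5](\C)O`

Both reactions share one carbon skeleton and one bond change. A chain of four reacting carbons, C7, C1, C3 and C5, carries a methyl group at each end and an amino group on C3. In both reactions the two ends of this chain are joined, and a ring of four atoms results. The hydroxy member reads `C/[CH:7]=[CH:1]\[C:3](N)=[C:5](\C)O>>C[CH:7]1[CH:1]=[C:3](N)[C:5]1(C)O`, the hydrogen member `C/[CH:7]=[CH:1]\[C:3](N)=[CH:5]\C>>C[CH:7]1[CH:1]=[C:3](N)[CH:5]1C`. As drawn, C5-C7 forms, C1-C7 drops to a single bond, and C3-C1 rises to a double bond. The bond between C3 and C5, drawn double in the open chain, is drawn single in the ring.

The single difference lies on C5. In one member this carbon bears a hydrogen atom, in the other a hydroxy group. C5 is itself a reacting atom: it is one end of the new bond, and the group stands directly on it. Three things are open. How high is the barrier in each case? What charge sits on the two carbons that are being joined? Where does the step end in energy?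

An energy needs its convention: the level is ωB97M-V/def2-TZVP//B3LYP-D3(BJ)/def2-SVP in the gas phase and the energies are given in electronic energy, unless something else is named; a barrier is counted from the minimum at the reactant end of the path. With that settled, the calculation gives the effect of the exchange on the climb: from the hydrogen member to the hydroxy member the barrier in electronic energy above the minimum at the reactant end of the path at ωB97M-V/def2-TZVP//B3LYP-D3(BJ)/def2-SVP in the gas phase goes up by 7.1 kcal/mol, from 42.9 kcal/mol to 50.0 kcal/mol.

The two transition states come next. In each of them the reacting atoms form a ring of four atoms, and the calculation finds that the transition state is central in both members. For the charges, by bond order is meant the Wiberg bond order in the IAO basis, by charge the IAO charge, at B3LYP-D3(BJ)/def2-SVP. The group stands on C5. This atom is the one to ask about at the start, and the calculation gives that the charge on C5 at the transition state of the hydrogen member, -0.16 e, is more negative than that at the transition state of the hydroxy member, 0.20 e. The partner of C5 in the new bond is C7, three bonds along the chain from the exchanged group. For this atom the calculation gives that the charge on C7 at the transition state of the hydroxy member, -0.14 e, is more negative than that at the transition state of the hydrogen member, -0.08 e.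

The end of the step is the remaining point. Each product is a cyclobutene that keeps the amino group on C3, and the hydroxy member has a ring carbon C5 bearing both methyl and hydroxy groups. According to the calculation, the reaction energy in electronic energy between the minima at the two ends of the path at ωB97M-V/def2-TZVP//B3LYP-D3(BJ)/def2-SVP in the gas phase for the hydrogen member, 4.4 kcal/mol, and that for the hydroxy member, 3.6 kcal/mol, are about the same.

Which charge on C7 goes with which barrier in this pair? In this pair the lower barrier in electronic energy above the minimum at the reactant end of the path at ωB97M-V/def2-TZVP//B3LYP-D3(BJ)/def2-SVP in the gas phase goes with the less negative charge on C7 at the transition state.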